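The forecaster's opening thought went to the ring carbon under attack in the step `[c:6]1(N(c2ccc(cc2)/C=C/C(=O)O)C)[cH:2][c:7]2c(cc1C)C(C)(CCC2(C)C)C.[CH3:1]>>CC1(C)[C:7]2[C@H:2]([CH3:1])[C:6](C(=CC=2C(C)(C)CC1)C)N(C)c1ccc(cc1)/C=C/C(=O)O`. What happens here is an attack of a small carbon radical at a ring carbon of a six-membered aromatic ring. The forecaster reasoned that C2 would change from flat to tetrahedral and give a radical spread over the ring. It reasoned that no bond would break, and that the loss of the ring's aromatic stabilisation would create the barrier. The forecaster expected a clearly exothermic step, with the new carbon-carbon sigma bond outweighing that loss. The forecaster concluded that the transition state should come early.

The spin in the adduct was expected to spread over C6, C7 and the ring carbon para to C2. The forecaster thought that the amino nitrogen on C6 could stabilise neighbouring spin. A twisted amino group might lose some conjugation, which would limit this benefit. The alkyl substituent on C7 should add mild help. Substituted positions sharing the spin should lower the barrier slightly compared with plain benzene. The forecaster judged the methyl radical nearly neutral in polarity, so that the ring would gain only slightly from polar effects. The forecaster thought that the groups flanking C2 would hinder the small radical only slightly. It reasoned that dispersion attraction to this large molecule should lower the energy slightly too. The forecaster concluded that the barrier should lie a little below that for benzene. The forecaster expected the forming bond at the saddle point to be long, as for early methyl additions to arenes.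

Energies come next. Counting starts at the separated molecules, with gas-phase electronic energy. The coordinates and energies were computed with a neural network potential named OrbMol v2. For the step as drawn, the calculation arrives at a barrier of 8.7 kcal/mol. The blind guess of 7.5 kcal/mol for the barrier lay 1.2 kcal/mol too low. Between the two sides lies a reaction energy that comes to -15.5 kcal/mol between the separate, relaxed molecules of the two sides. The path started from a single initial conformer.

The geometry of the ring comes into view through the two ring bonds at the attacked carbon. C2-C6 and C7-C2 each drop to a single bond in the product as drawn. The reactant has a C2-C6 separation of 1.38 Å at the reactant end of the path and a C7-C2 distance of 1.39 Å at the reactant end of the path. The transition state shows C2-C6 measuring 1.41 Å at the saddle and a C7-C2 distance of 1.42 Å in the transition structure. The product has C2-C6 measuring 1.51 Å in the path's last minimum and a C7-C2 distance of 1.51 Å at the path's product end.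

Now the new bond itself. In the product the computed structure shows a C2-C1 distance of 1.55 Å at the end of the path. The saddle point shows C2-C1 of length 2.18 Å at the saddle point. The guess of 2.30 Å for C2-C1 lay 0.12 Å too long. The potential imitates ωB97M-V with def2-TZVPD. To match DFT on similar steps, the energy of the separated reactants was raised by four tenths of a kcal/mol.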